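`C[C@@H](c1cccc(C#N)c1)[CH:1]=[O+:8][BH3-:3]`

Read as drawn, the reactant has carbon C1 carrying one hydrogen and a double bond to O8. Next to C1 stands a stereocentre that bears a methyl group and a benzene ring, and that ring holds a cyano group in the meta position. O8 carries a formal positive charge and is bonded to B3, which carries a formal negative charge and three hydrogens, H3 among them. Neither the cyano group nor the methyl group is attached to a reacting atom; both belong to the substituent on C1.

The reaction is `C[C@@H](c1cccc(C#N)c1)[CH:1]=[O+:8][BH3-:3]>>C[C@@H](c1cccc(C#N)c1)[CH2:1][O:8][BH2:3]`. As drawn, from left to right, this step is a hydride shift from boron to carbon in the Lewis adduct of a borane and a carbonyl compound.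

Comparing the two sides, H3-C1 forms and B3-H3 breaks, and C1-O8 drops to a single bond. B3-O8 is drawn as a single bond on both sides, and the formal charges on O8 and B3 are gone on the right. On that side C1 carries two hydrogens, the former H3 one of them, and B3 carries two. The stereocentre is drawn alike on both sides.

The drawn structures carry no energies and no positions along a path, and for these the discussion turns to the calculation. Where does the transition state lie? In the calculation, the transition state lies at 1% of the stretch of the path in which the bonds change. For the bonds, bond orders are Wiberg bond orders in the IAO basis and charges are IAO charges. How far have H3-C1 and B3-H3 changed at that transition state? The two forming and breaking bonds have made 5% of their change in bond order at the transition state, on average: by that measure (under 40% early, over 60% late) it is early; where it lies on the way, in per cent of the stretch, is another measure.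

For the energies that come next, what follows is electronic energy at B3LYP-D3(BJ)/def2-SVP in the gas phase wherever nothing else is named, with each barrier counted from the minimum at the reactant end of the path. How high does the transition state stand? The computed climb is a 15.5 kcal/mol barrier at B3LYP-D3(BJ)/def2-SVP in the gas phase, in electronic energy, above the minimum at the reactant end of the path. Beside it stands a 13.7 kcal/mol barrier at ωB97M-V/def2-TZVP//B3LYP-D3(BJ)/def2-SVP in the gas phase, in electronic energy, above the minimum at the reactant end of the path.

The path runs in one stage. Along the path, the atom to watch is H3, bonded to B3 on the left of the reaction and to C1 on the right. For this pair of bonds, 23% into the stretch of the path in which the bonds change, the electronic energy at B3LYP-D3(BJ)/def2-SVP in the gas phase stands at 13.3 kcal/mol above the minimum at the reactant end of the path; H3-C1 is 1.80 Å long (bond order 0.19), B3-H3 is 1.28 Å long (0.71). Subsequently, on the same two bonds, 95% into that stretch the energy stands at -15.3 kcal/mol; H3-C1 is 1.12 Å long (bond order 0.87), B3-H3 is 1.98 Å long (0.05).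

The path goes on beyond the point at 95% of that stretch: the energy there is still 24.0 kcal/mol above the minimum at the product end of the path. The calculation gives a reaction energy of -39.3 kcal/mol at B3LYP-D3(BJ)/def2-SVP in the gas phase, in electronic energy, between the minima at the two ends of the path.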